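Bonds to make in `[Cl:1][C:6][Cl:9].CC(C)(C)[C:4]#[CH:5]>>CC(C)(C)[C:4]1=[CH:5][C@@:6]1([Cl:1])[Cl:9]`: C6-C5 and C6-C4, with none drawn as breaking. The step drawn here, read from left to right, is an addition of a singlet carbene to an alkyne (a cyclopropene forms). On the left stand two separate molecules, the carbene and the alkyne. The carbene, dichlorocarbene, `[Cl:1][C:6][Cl:9]`, is a single carbon, C6, carrying Cl1 and Cl9 and nothing else. The alkyne, `[CH:5]#[C:4]C(C)(C)C`, is tert-butylacetylene: C4 and C5 are joined by a triple bond, C4 carries the tert-butyl group and C5 is the terminal carbon with one hydrogen. On the right stands a single molecule, `CC(C)(C)[C:4]1=[CH:5][C:6]1([Cl:1])[Cl:9]`, with a three-membered ring of C4, C5 and C6. Both new bonds end at C6, which now has four neighbours, the two chlorines and both ring carbons. C5-C4 drops to a double bond inside the ring. The geometries come from B3LYP-D3(BJ)/def2-SVP and stay the same at both levels; reaction energies are differences between the separate, relaxed molecules of the two sides; all energies are electronic energies in the gas phase. This step's reaction energy reads -74.3 kcal/mol at B3LYP-D3(BJ)/def2-SVP and -65.6 kcal/mol at B3LYP-D3(BJ)/def2-TZVP, a shift of +8.7 kcal/mol. In this class, with 239 steps counted, the median shift is +8.1 kcal/mol, with eight of ten between +6.8 kcal/mol and +9.2 kcal/mol; this step, one of those counted, lies inside that span. As to a further step of the class, the reaction energy at B3LYP-D3(BJ)/def2-TZVP is estimated as the one at B3LYP-D3(BJ)/def2-SVP plus 8.1 kcal/mol, give or take 1.3 kcal/mol (how far that span reaches from its median); that margin is on the change of level alone. On this step: -74.3 kcal/mol plus 8.1 kcal/mol gives -66.2 kcal/mol; at B3LYP-D3(BJ)/def2-TZVP the calculation gives -65.6 kcal/mol, 0.6 kcal/mol away, inside the margin.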